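I start with what the forecaster could see. It had the two drawn structures, the list of bonds that change, and the question asked. It had no energy, no length and no bond order from any calculation. I go through the same material now.

Partner A is `C=C[N:5]=[N+:2]=[N-:4]`, which bears N2, N4 and N5, and partner B is `[CH2:6]=[CH:1]COC`, which bears C1 and C6. The product is `C=C[N:5]1[N:2]=[N:4][CH2:6][C@@H:1]1COC`, a ring of five atoms. I read the ring off the labels: N5, N2, N4, C6, C1. Two new bonds are needed. N5-C1 forms. N4-C6 forms. N5 carries a vinyl group. C1 carries the methoxymethyl group. C6 is a methylene end, and N4 is the outer end of the azide chain. That is all the drawing tells me.

Now the forecaster's reasoning on the barrier. The forecaster reasoned that the vinyl group on the azide would extend its conjugation. It thought the methoxymethyl group would neither push electrons into the alkene nor pull them out. So it expected no strong pairing of a donor with an acceptor. The barrier should then lie where azide additions to plain terminal alkenes usually lie, the forecaster concluded.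

Next, its reasoning on the two lengths. The forecaster argued that the open methylene end would meet the outer nitrogen easily. It mistook the outer nitrogen for the more nucleophilic end of the azide, which is in fact the substituted nitrogen, N5. The other bond would join the two substituted atoms, and the forecaster expected that bond to be longer at the transition state.

Last, the position on the path. The forecaster assumed that the reaction would release energy without releasing much. It pictured an azide that would be bent only a little. It concluded that the transition state should be central.

I turn to the calculation, geometry before energy. On the course of the path, the path runs in one stage. The saddle point shows N5-C1 at 2.18 Å and N4-C6 at 2.13 Å at the transition state. At the other end I find N5-C1 at 1.47 Å at the product end of the path and N4-C6 at 1.48 Å.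

How far have the bonds changed? A convention is needed here: charges are IAO charges and bond orders are Wiberg bond orders in the IAO basis, at B3LYP-D3(BJ)/def2-SVP. The calculation gives N5-C1 with a bond order of 0.30 at the transition state and N4-C6 with a bond order of 0.37. Within the azide it gives N5-N2 with a bond order of 1.38 and N2-N4 with a bond order of 2.11. The alkene shows C1-C6 with a bond order of 1.56. As a measure of progress, on average the two forming bonds stand at 34% of their change in bond order. The calculation also gives a synchronicity of 0.91 at the transition state. On charge flow, partner A has taken up 0.07 e of charge at the transition state.

Now I need energies. Another convention: energies are given in electronic energy at ωB97M-V/def2-TZVP//B3LYP-D3(BJ)/def2-SVP in the gas phase, unless something else is named, and a barrier is counted from the separated molecules. The calculation gives a barrier of 20.6 kcal/mol in electronic energy above the separated molecules at ωB97M-V/def2-TZVP//B3LYP-D3(BJ)/def2-SVP in the gas phase. For the whole step it gives a reaction energy of -34.3 kcal/mol in electronic energy between the separate, relaxed molecules of the two sides at ωB97M-V/def2-TZVP//B3LYP-D3(BJ)/def2-SVP in the gas phase. What does each partner pay to reach the saddle point? The split says that the 20.9 kcal/mol of electronic energy to distort partner A, the 8.2 kcal/mol of electronic energy to distort partner B and the electronic interaction energy of -14.8 kcal/mol between them add up to the barrier of 14.3 kcal/mol in electronic energy above the separated molecules at B3LYP-D3(BJ)/def2-SVP in the gas phase. Does the medium matter? By the calculation, going from the gas phase to a conductor-like polarizable continuum model of acetonitrile at B3LYP-D3(BJ)/def2-SVP, in electronic energy, moves the barrier by 0.6 kcal/mol, which counts as about the same.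

I go through the guesses one at a time. On the energy: the blind forecast of 22.0 kcal/mol for the barrier in electronic energy above the separated molecules at ωB97M-V/def2-TZVP//B3LYP-D3(BJ)/def2-SVP in the gas phase came out 1.4 kcal/mol too high, which counts as a hit. On the bond at the methylene end: the blind forecast of 2.15 Å for N4-C6 at the transition state came out 0.02 Å too long, which counts as a hit. On the bond between the substituted atoms: the forecast of 2.35 Å for N5-C1 came out 0.17 Å too long. On the place along the path: the blind forecast that the transition state would be central does not hold: the transition state is early.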